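What happens to the bonds in this step, and what can be said of its barrier?

Let us start with what sits on the reacting atoms, in the step as drawn: `CC[C:1](=[CH2:2])[N-:5][N+:9]#[C:6]c1ccccc1>>CC[C:1]1=[N:5][N:9]=[C:6](c2ccccc2)[CH2:2]1`. The step drawn here, read from left to right, is a 1,5-electrocyclisation of an N-vinyl nitrile imine.

Take the reactant from its phenyl end. The phenyl ring sits on C6, and C6 bears no other substituent. C6 is joined by a triple bond to N9, which carries a formal positive charge. N9 is bonded to N5, which carries a formal negative charge, and N5 is bonded to C1. C1 bears an ethyl group and is joined by a double bond to C2, a methylene end with two hydrogens. So the five atoms form an open chain with C2 at one end and C6 at the other. The ethyl group and the phenyl ring are its two substituents, and the two nitrogens bear none. The two formal charges cancel, and the molecule as a whole is neutral.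

Now look at what the two drawings ask for. One bond forms: C6-C2 joins the two ends of the chain, the methylene carbon to the carbon that holds the phenyl ring. The drawn structures show other changes as well. C1-C2 drops to a single bond. N5-C1 rises to a double bond. C6-N9 goes from a triple bond to a double bond.

The product, `CC[C:1]1=[N:5][N:9]=[C:6](c2ccccc2)[CH2:2]1`, is a five-membered ring and carries no formal charges. The ring holds C1, N5, N9, C6 and C2; C1 still bears the ethyl group, C6 the phenyl ring, and C2 its two hydrogens.

Geometries from B3LYP-D3(BJ)/def2-SVP; on them electronic energies in the gas phase, barriers from the reactant at its lowest located minimum. From B3LYP/def2-SVP to B3LYP-D3(BJ)/def2-SVP this step's barrier goes from 19.0 kcal/mol to 17.2 kcal/mol: by -1.8 kcal/mol. For that change the class's median is -1.5 kcal/mol over 100 steps computed alike; eight of ten lie between -2.0 kcal/mol and -0.7 kcal/mol; this step lies inside that span. What to allow for on a next step of this class computed alike: 0.8 kcal/mol around the barrier at B3LYP/def2-SVP with the class's median added, as in eight of ten or more of these steps. For this step the sum is 17.5 kcal/mol and the barrier at B3LYP-D3(BJ)/def2-SVP 17.2 kcal/mol: 0.3 kcal/mol apart, within the allowance; with nothing added the two barriers lie 1.8 kcal/mol apart; this step is itself among the 100 steps counted.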